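`O=C1CC[N+:7](=[CH2:8])[N-:3]1.C[N:2]=[CH2:9]`

A carbonyl group stands next to N3, the atom with the formal negative charge, and the methylene end C8 sits on N7, the atom with the formal positive charge; in the other molecule a methyl group sits on N2, and the methylene end C9 is double-bonded to N2: `O=C1CC[N+:7](=[CH2:8])[N-:3]1.C[N:2]=[CH2:9]>>C[N:2]1[CH2:8][N:7]2CCC(=O)[N:3]2[CH2:9]1`. The left-hand molecule holds one five-membered ring; the product holds two, and they share a nitrogen-nitrogen bond. C8-N2 and N3-C9 are the two new bonds. C8-N7 drops to a single bond, and N2-C9 drops to a single bond. The step drawn here, read from left to right, is a 1,3-dipolar cycloaddition of an azomethine imine to an imine. The saddle point of this step has the exo shape.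

How high is its barrier? Which kind of energy stands behind that figure, and from which starting point is it counted? How far do these choices move it? The level is ωB97M-V/def2-TZVP//B3LYP-D3(BJ)/def2-SVP in the gas phase and the energies are given in electronic energy, unless something else is named; a barrier is counted from the separated molecules. On that convention the step has a barrier in electronic energy above the separated molecules at ωB97M-V/def2-TZVP//B3LYP-D3(BJ)/def2-SVP in the gas phase that comes to 9.6 kcal/mol.

This figure is the first rung of a ladder of kinds of energy. Next comes a barrier in electronic energy with zero-point energy above the separated molecules at ωB97M-V/def2-TZVP//B3LYP-D3(BJ)/def2-SVP in the gas phase that comes to 11.8 kcal/mol. The rung above it holds a barrier in enthalpy above the separated molecules at ωB97M-V/def2-TZVP//B3LYP-D3(BJ)/def2-SVP in the gas phase that comes to 10.9 kcal/mol. Then stands a barrier in free energy (harmonic, 1 atm) above the separated molecules at ωB97M-V/def2-TZVP//B3LYP-D3(BJ)/def2-SVP in the gas phase that comes to 24.6 kcal/mol. The treatment of low modes after Grimme gives each vibration an entropy between that of a harmonic oscillator and that of a free rotor, the closer to the rotor the softer the vibration, while zero-point energy and enthalpy stay harmonic. With this treatment the step has a barrier in free energy (low modes after Grimme, 1 atm) above the separated molecules at ωB97M-V/def2-TZVP//B3LYP-D3(BJ)/def2-SVP in the gas phase that comes to 24.5 kcal/mol. The last rung is the change of standard state. The harmonic route ends at a barrier in free energy (harmonic, 1 M) above the separated molecules at ωB97M-V/def2-TZVP//B3LYP-D3(BJ)/def2-SVP in the gas phase that comes to 22.7 kcal/mol. The route with low modes ends at a barrier in free energy (low modes after Grimme, 1 M) above the separated molecules at ωB97M-V/def2-TZVP//B3LYP-D3(BJ)/def2-SVP in the gas phase that comes to 22.6 kcal/mol.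

From where is the climb counted? So far the count has begun at the separated molecules. The two partners also form a complex, and this minimum at the reactant end of the path is a starting point of its own. The step then has a barrier in electronic energy above the complex of the two partners at ωB97M-V/def2-TZVP//B3LYP-D3(BJ)/def2-SVP in the gas phase that comes to 17.1 kcal/mol. The same minimum carries a barrier in free energy (harmonic, 1 atm) above the complex of the two partners at ωB97M-V/def2-TZVP//B3LYP-D3(BJ)/def2-SVP in the gas phase that comes to 22.1 kcal/mol. It also carries a barrier in free energy (low modes after Grimme, 1 atm) above the complex of the two partners at ωB97M-V/def2-TZVP//B3LYP-D3(BJ)/def2-SVP in the gas phase that comes to 20.3 kcal/mol. Counted from the complex of the two partners the barrier in electronic energy at B3LYP-D3(BJ)/def2-SVP in the gas phase is 9.1 kcal/mol higher than counted from the separated molecules. Keep basis-set superposition in mind: with a double-zeta basis, partners that sit close use each other's basis functions, so the complex and the saddle point both come out a few kcal/mol too low relative to the separated molecules.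

Where does the step lead? The path ends at the bicyclic product `CN1CN2CCC(=O)N2C1`. The step has a reaction energy of -29.0 kcal/mol in electronic energy between the minima at the two ends of the path at ωB97M-V/def2-TZVP//B3LYP-D3(BJ)/def2-SVP in the gas phase. It also has a reaction energy of -24.9 kcal/mol in electronic energy between the minima at the two ends of the path at B3LYP-D3(BJ)/def2-SVP in the gas phase.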